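Exam question: given `C/[C:5](=[C:3](\C)[CH:6](C)N)[NH2:7]>>[H]/[N:7]=[C:5](C)/[C:3](C)=[C:6](\C)N.[H][H]`, how high is the barrier, how long are the two breaking bonds at the transition state, and what does that transition state look like?

The forecaster's first thought was that H7 on N7 and H6 on C6 would leave together as dihydrogen. The drawn structures supply the atoms involved. C5 carries a methyl group and N7, C3 carries a methyl group, and C6 carries a methyl group, an amino group and H6. H6-H7 forms, C6-H6 and N7-H7 break, C6-C3 rises to a double bond, C3-C5 drops to a single bond and C5-N7 rises to a double bond. The reacting atoms form a ring of six atoms. The forecaster reasoned that six electrons would move in a closed loop around that ring. It reasoned that the step would be costly because two bonds to hydrogen would have to break while the new bond between the hydrogens would only be starting to form. The forecaster judged the step endothermic because the new pi bond and the hydrogen-hydrogen bond would repay only part of what was lost. The forecaster concluded that such a step should have a late transition state with both breaking bonds considerably stretched and the hydrogen-hydrogen bond nearly formed. The forecaster expected C6-H6 to be the more elongated of the two because H6 would have to reach across to the hydrogen on nitrogen. The forecaster guessed a distance for each of these two bonds. For the barrier it expected a value typical of thermal losses of dihydrogen.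

The calculation locates a saddle point with a single imaginary frequency of 1428i cm-1. Within that mode, N7-H7 makes up 45% of the stretching of the three forming and breaking bonds in the imaginary mode; H6-H7 makes up 37% of the stretching of the three forming and breaking bonds in the imaginary mode; C6-H6 makes up 19% of the stretching of the three forming and breaking bonds in the imaginary mode.

The carbon side of the ring starts from C6-H6 at 1.11 Å at the reactant end of the path and reaches C6-H6 at 1.79 Å at the transition state. The forecast of 1.50 Å for C6-H6 came out 0.29 Å too short. On the nitrogen side, the optimised structures have N7-H7 at 1.01 Å at the reactant end of the path and N7-H7 at 1.34 Å at the transition state. The forecast of 1.38 Å for N7-H7 came out 0.04 Å too long, which counts as a hit. Then comes H6-H7 at 0.98 Å, set beside H6-H7 at 0.77 Å at the product end of the path.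

The bonding at the saddle point needs a definition: bond orders are Wiberg bond orders in the IAO basis and charges are IAO charges, at B3LYP-D3(BJ)/def2-SVP. The three bonds to hydrogen show a bond order of 0.49 for H6-H7 at the transition state, a bond order of 0.27 for C6-H6 and a bond order of 0.43 for N7-H7. The bond order of N7-H7 at the transition state, 0.43, is larger than that of C6-H6, 0.27. The heavy atoms of the ring carry a bond order of 1.29 for C6-C3 at the transition state, a bond order of 1.39 for C3-C5 and a bond order of 1.45 for C5-N7. Charges complete the view of the departing atoms, with H6 with a charge of 0.07 e at the reactant end of the path and H6 with a charge of -0.17 e at the transition state. The other hydrogen has H7 with a charge of 0.24 e at the reactant end of the path and H7 with a charge of 0.13 e at the transition state.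

How far have the three bonds come? C6-H6 has covered 71% of the way to its product bond order, N7-H7 has covered 54% of the way to its product bond order and H6-H7 has covered 49% of the way to its product bond order. N7-H7 and H6-H7 are about equally far along at the transition state. The three forming and breaking bonds have made 58% of their change in bond order on average at the transition state. The path has a single stage. As for the look of the saddle point, the blind forecast that the transition state would be late does not hold: the transition state is central.

Energies remain. The level is ωB97M-V/def2-TZVP//B3LYP-D3(BJ)/def2-SVP in the gas phase and the energies are given in electronic energy, unless something else is named; a barrier is counted from the minimum at the reactant end of the path. The step as a whole carries a 22.4 kcal/mol reaction energy in electronic energy between the minima at the two ends of the path at ωB97M-V/def2-TZVP//B3LYP-D3(BJ)/def2-SVP in the gas phase. For the climb itself, with the saddle point and the minima on both sides kept as optimised at B3LYP-D3(BJ)/def2-SVP, the barrier in electronic energy above the minimum at the reactant end of the path in the gas phase comes to 45.5 kcal/mol at B3LYP-D3(BJ)/def2-SVP, 54.1 kcal/mol at M06-2X/def2-TZVP and 53.5 kcal/mol at ωB97M-V/def2-TZVP. The blind forecast of 50.0 kcal/mol for the barrier in electronic energy above the minimum at the reactant end of the path at ωB97M-V/def2-TZVP//B3LYP-D3(BJ)/def2-SVP in the gas phase came out 3.5 kcal/mol too low.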